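Start with what is drawn. The diene `[CH2:1]=[CH:2][C:9](=[CH2:8])CC` carries an ethyl group on the inner carbon C9, while its two ends, C1 and C8, are plain methylene groups. The partner `[CH2:4]=[C:6](Br)C=O` has an unsubstituted methylene end at C4, and C6 holds both the bromine and the aldehyde group. C1-C4 forms and C8-C6 forms, so a cyclohexene closes, and C6 becomes a carbon with four non-hydrogen neighbours in `CCC1=CCC[C@](Br)(C=O)C1`. The reacting atoms make a ring of six at the transition state, which is endo and has the aldehyde carbonyl group s-cis to the C4-C6 double bond.

The forecaster reasoned that the ethyl group should make the diene a somewhat better electron source. It reasoned that the aldehyde should make the alkene a strong acceptor, and that the bromine would add some pull. The forecaster thought that building a fully substituted C6 would cost something. The barrier was therefore expected to lie somewhat under that of an unactivated cycloaddition of this type. For the energy of reaction, the forecaster argued that trading two pi bonds for two sigma bonds in a six-membered ring should release a lot of energy, with a small penalty expected for the quaternary carbon.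

A word on conventions: what follows is electronic energy at ωB97M-V/def2-TZVP on geometries from B3LYP-D3(BJ)/def2-SVP in the gas phase wherever nothing else is named, with each barrier counted from the separated molecules. For this saddle point the calculation finds a 14.4 kcal/mol barrier in electronic energy above the separated molecules at ωB97M-V/def2-TZVP//B3LYP-D3(BJ)/def2-SVP in the gas phase. On the climb, the blind forecast of 17.0 kcal/mol for the barrier in electronic energy above the separated molecules at ωB97M-V/def2-TZVP//B3LYP-D3(BJ)/def2-SVP in the gas phase was 2.6 kcal/mol too high. The blind forecast of -39.0 kcal/mol for the reaction energy in electronic energy between the separate, relaxed molecules of the two sides at ωB97M-V/def2-TZVP//B3LYP-D3(BJ)/def2-SVP in the gas phase was 11.0 kcal/mol too high.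

Now the kind of energy. Going from electronic energy to electronic energy with zero-point energy at B3LYP-D3(BJ)/def2-SVP in the gas phase raises the barrier, counted from the separated molecules, by 1.6 kcal/mol. Next, going from electronic energy to enthalpy at B3LYP-D3(BJ)/def2-SVP in the gas phase raises the barrier, counted from the separated molecules, by 1.1 kcal/mol. The step to free energy is another matter: going from electronic energy to free energy (harmonic, 1 atm) at B3LYP-D3(BJ)/def2-SVP in the gas phase raises the barrier, counted from the separated molecules, by 14.2 kcal/mol. In the treatment of low modes after Grimme, each vibration's entropy is placed between that of a harmonic oscillator and that of a free rotor, closer to the rotor the softer the vibration, while zero-point energy and enthalpy stay harmonic. With it, going from electronic energy to free energy (low modes after Grimme, 1 atm) at B3LYP-D3(BJ)/def2-SVP in the gas phase raises the barrier, counted from the separated molecules, by 15.3 kcal/mol. At the other standard state the harmonic treatment yields a 26.7 kcal/mol barrier in free energy (harmonic, 1 M) above the separated molecules at ωB97M-V/def2-TZVP//B3LYP-D3(BJ)/def2-SVP in the gas phase.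

Last, the level of theory: with the saddle point and the minima on both sides kept as optimised at B3LYP-D3(BJ)/def2-SVP, the barrier in electronic energy above the separated molecules in the gas phase comes to 6.4 kcal/mol at B3LYP-D3(BJ)/def2-SVP, 10.6 kcal/mol at B3LYP-D3(BJ)/def2-TZVP, 13.5 kcal/mol at M06-2X/def2-TZVP and 14.4 kcal/mol at ωB97M-V/def2-TZVP.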